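The question: which bonds change in this opening of a three-membered ring, and what barrier does the step have in each of two kinds of calculation, set beside the other steps of its class? In the reaction `CO[C:5]1([C:1]#N)[NH:9][CH:2]1N>>[H]/[N:9]=[C:5](/OC)[CH:2](N)[C:1]#N`, C5 carries a methoxy group and a cyano group whose carbon is C1, its ring neighbour C2 carries an amino group and one hydrogen, and N9, the third ring atom, carries one hydrogen. The class of this step gathers steps that start from one molecule, drawn from two public data sets and recomputed alike, in each of which, as here, a carbon-carbon bond forms, a carbon-carbon bond breaks, a carbon-nitrogen bond breaks and a carbon-nitrogen single bond becomes a double bond. The class takes in which changing bonds share an atom and leaves out all else in a structure; in size the members go up to 10 non-hydrogen atoms. The reactant is one molecule, and its three-membered ring is made of C5, N9 and C2. Two bonds break and one forms. The cyano group passes from one ring carbon to the other: C5-C1 breaks and C2-C1 forms. In the same step C2-N9 breaks, which opens the ring, and C5-N9 rises to a double bond. At the saddle point the reacting atoms form a ring of four atoms. The product `[H]/[N:9]=[C:5](/OC)[CH:2](N)[C:1]#N` is an open chain in which C2 bears the cyano group beside its amino group and hydrogen, while C5 bears the methoxy group and the double bond to N9. On geometries from B3LYP-D3(BJ)/def2-SVP throughout: electronic energies in the gas phase, with barriers from the minimum at the reactant end of the path. This step's barrier reads 49.7 kcal/mol at M06-2X/def2-TZVP and 47.7 kcal/mol at ωB97M-V/def2-TZVP, a move by -2.0 kcal/mol. Its class, 162 steps computed alike, has a median of -0.3 kcal/mol for that change, with eight of ten from -1.4 kcal/mol to +1.0 kcal/mol: this step lies under the lower end of that span. The class's median move is small, -0.3 kcal/mol, so it is the allowance that counts; for a next step computed alike expect the barrier at ωB97M-V/def2-TZVP within 1.3 kcal/mol of its barrier at M06-2X/def2-TZVP plus the class's median: of the steps counted, eight of ten or more bear that out. If nothing is added, this step's barrier at M06-2X/def2-TZVP is 2.0 kcal/mol off the one at ωB97M-V/def2-TZVP; once the median is added the distance is 1.7 kcal/mol (the sum: 49.4 kcal/mol): outside the allowance. This step is itself among the 162 steps counted.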